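What happens, bond by bond, when this diazo compound meets this alkene with a nitro group, and how high is the barrier of the step?

Start with the groups on the reacting atoms, which can be read straight off the reaction as drawn: `CC[CH:7]=[N+:5]=[N-:1].C[C:4]([N+](=O)[O-])=[CH2:3]>>CC[C@H:7]1[N:5]=[N:1][C@:4](C)([N+](=O)[O-])[CH2:3]1`. The step drawn here, read from left to right, is a 1,3-dipolar cycloaddition of a diazo compound to an alkene.

In the diazo compound, the chain of reacting atoms runs C7, N5, N1. C7 carries an ethyl group and one hydrogen, and it is double-bonded to N5. N5 bears a formal positive charge and is double-bonded to the terminal nitrogen N1, which bears a formal negative charge and carries nothing else.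

In the alkene, C3 is a methylene end with two hydrogens. C4, the other alkene carbon, carries a methyl group and a nitro group, attached through the nitrogen of the nitro group. That nitrogen bears a formal positive charge and one of its oxygens a formal negative charge, and none of these atoms is among the reacting atoms.

Two bonds form. C7-C3 is a new bond, joining the ethyl-bearing carbon of the diazo compound to the methylene end of the alkene. N1-C4 is a new bond, joining the terminal nitrogen to the carbon that carries the methyl and nitro groups. C7-N5 drops to a single bond, and C3-C4 drops to a single bond. The link between N5 and N1 is drawn as a double bond on both sides of the arrow, and the product shows these two nitrogens with formal charges gone.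

What is new in the product is a five-membered ring holding that nitrogen pair, with C7 and C4 as stereocentres: C7 now bears the ethyl group, a hydrogen, N5 and C3, and C4 bears the methyl group, the nitro group, N1 and C3.

Gas phase, electronic energies, barriers from the separated molecules; the geometries come from B3LYP-D3(BJ)/def2-SVP. From M06-2X/def2-TZVP to ωB97M-V/def2-TZVP this step's barrier goes from 6.9 kcal/mol to 6.3 kcal/mol: by -0.6 kcal/mol. In its class, 633 steps computed alike, the same change comes to -1.5 kcal/mol in the median and to between -2.0 kcal/mol and -0.9 kcal/mol in eight of ten: this step lies over the upper end of that span. The barrier at M06-2X/def2-TZVP with the class's median added came within 0.6 kcal/mol of the barrier at ωB97M-V/def2-TZVP in eight of ten or more of these steps: allow for as much on a next step of the class. This step's own sum, 5.4 kcal/mol, misses its barrier at ωB97M-V/def2-TZVP by 0.9 kcal/mol: more than the allowance.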